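Look at what sits on the reacting atoms in `N#CC[C@@H:4]1[CH:5]=[CH:6][CH2:3][N:1]=[N:7]1>>N#CC/[CH:4]=[CH:5]\[CH:6]=[CH2:3].[N:1]#[N:7]`: C4 carries a cyanomethyl group and one hydrogen, and C3 is a methylene carbon with two hydrogens. As drawn, from left to right, this step is a retro-Diels-Alder loss of dinitrogen from a 3,6-dihydropyridazine to a diene. What is the molecule on the left, `N#CC[C@@H:4]1[CH:5]=[CH:6][CH2:3][N:1]=[N:7]1`? It is a six-membered ring with two adjacent nitrogens and one carbon-carbon double bond. How are the atoms joined? N1 is bonded to C3, N7 is bonded to C4, and C5-C6 is the double bond on the carbon side. On the right you find two molecules: the open-chain diene `[CH2:3]=[CH:6]/[CH:5]=[CH:4]\CC#N` and dinitrogen, `[N:1]#[N:7]`. What is gone? C4-N7 breaks and C3-N1 breaks. What is new? C4-C5 rises to a double bond, C6-C3 rises to a double bond, C5-C6 drops to a single bond, and N1-N7 rises to a triple bond. You can also read off the drawing that C4, a stereocentre on the left, is a doubly bonded carbon on the right, with its cyanomethyl group on the same side of C4-C5 as C6. C3 ends as the terminal methylene of the diene. The comparison is of electronic energies in the gas phase; a reaction energy is the difference between the separate, relaxed molecules of the two sides; the two levels differ in how the energy is computed, not in the structures: the geometries are those of B3LYP-D3(BJ)/def2-SVP. The reaction energy of this step is -31.2 kcal/mol at B3LYP-D3(BJ)/def2-SVP, -36.2 kcal/mol at ωB97M-V/def2-TZVP: a shift of -5.0 kcal/mol. Among the 345 steps counted for this class, the shift has its median at -5.0 kcal/mol; -6.5 kcal/mol to -3.4 kcal/mol holds eight of ten; this step is among those counted and lies inside that span. For a further step of this class, take 5.0 kcal/mol off the value at B3LYP-D3(BJ)/def2-SVP, and the result estimates that step's reaction energy at ωB97M-V/def2-TZVP, with a margin of 1.6 kcal/mol (how far that span reaches from its median); it is the shift's spread that the margin measures: how near either level comes to the true value is another matter. Worked on this step, -31.2 kcal/mol less 5.0 kcal/mol makes -36.2 kcal/mol: the value at ωB97M-V/def2-TZVP, to the tenth.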